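In `CCC(=O)[C:11]1=[CH:7][CH2:4][CH:6]=[C:9](C)[CH2:10]1>>CCC(=O)[c:11]1[cH:7][cH:4][cH:6][c:9](C)[cH:10]1.[H][H]`, the propanoyl group sits on C11 and the methyl group on C9, and the methylene carbon C10, bearing H10, lies between those two ring carbons. The other methylene carbon, C4, bearing H4, lies between C7 and C6, and each of these carries one hydrogen and no other group. As drawn, from left to right, this step is a loss of dihydrogen from a cyclohexa-1,4-diene to an arene. The reactant has one six-membered carbon ring, with a ketone carbonyl attached at C11. C4 and C10 face each other across that ring, with C7 and C11 along one side and C6 and C9 along the other. The ring double bonds of the reactant are C7-C11 and C9-C6. H4-C4 and C10-H10 break and H4-H10 forms, which gives the second product, dihydrogen. In the other product, C4 and C10 each bear one hydrogen as carbons of a benzene ring, and C4-C7, C4-C6, C11-C10, C10-C9, C7-C11 and C9-C6 are bonds of that new ring. Barriers from the reactant at its lowest located minimum, in electronic energy, in the gas phase, on geometries optimised at B3LYP-D3(BJ)/def2-SVP. Between M06-2X/def2-TZVP and ωB97M-V/def2-TZVP this step's barrier moves by -0.9 kcal/mol: from 51.2 kcal/mol to 50.3 kcal/mol. That move has a median of -0.8 kcal/mol in its class (100 steps computed alike) and runs from -1.0 kcal/mol to -0.4 kcal/mol in eight of ten: this step lies inside that span. For a next step computed alike expect the barrier at ωB97M-V/def2-TZVP within 0.4 kcal/mol of its barrier at M06-2X/def2-TZVP plus the class's median: of the steps counted, eight of ten or more bear that out. If nothing is added, this step's barrier at M06-2X/def2-TZVP is 0.9 kcal/mol off the one at ωB97M-V/def2-TZVP; with the median added the sum reads 50.4 kcal/mol and misses by 0.1 kcal/mol: within the allowance. None of the 100 steps counted is this step.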